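I start with the drawings. One member is `C[Se@@:3]([CH2:2][C:9](c1ncco1)=[CH2:8])=[O:4]>>C[Se:3][O:4][CH2:8][C:9](c1ncco1)=[CH2:2]`. The other is `CC(=O)O[C:9](=[CH2:8])[CH2:2][Se@@:3](C)=[O:4]>>CC(=O)O[C:9]([CH2:8][O:4][Se:3]C)=[CH2:2]`. In both, Se3 carries a methyl group and O4, and it sits on the methylene C2. C2 is joined to C9, and C9 is double-bonded to the methylene end C8. The one change is the group on C9: an oxazol-2-yl ring in one member, an acetoxy group in the other.

Where does that group sit relative to the reacting atoms? C9 neither gains nor loses a bond as drawn. It stands next to both carbons that do. C8-O4 forms and C2-Se3 breaks. C9-C2 rises to a double bond, and C8-C9 and Se3-O4 drop to single bonds. I count the ring at the transition state: C8, C9, C2, Se3, O4, a ring of five atoms.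

What should the group do? The forecaster reasoned that it would act weakly, because C9 should lie near a node of the developing allyl system. The forecaster expected the oxazol-2-yl ring to conjugate with the alkene and, mistakenly, to spread out the shifting charge, which in an allyl system sits on the end carbons and is not delocalised into a group on the middle one. The forecaster reasoned that the acetoxy oxygen would push electron density into the alkene and make C8 less willing to accept O4. The forecaster thought that the acetoxy carbonyl oxygen could lower the reactant through a weak contact with selenium, and that this would raise the barrier measured from it. The forecaster concluded that the oxazol-2-yl member would have the lower barrier by a small margin.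

What follows is electronic energy at ωB97M-V/def2-TZVP on geometries from B3LYP-D3(BJ)/def2-SVP in the gas phase wherever nothing else is named, with each barrier counted from the reactant at its lowest located minimum. On the order of the pair, the blind forecast that the oxazol-2-yl member would have the lower barrier holds: the barrier in electronic energy above the reactant at its lowest located minimum at ωB97M-V/def2-TZVP//B3LYP-D3(BJ)/def2-SVP in the gas phase for the acetoxy member, 20.4 kcal/mol, is higher than that for the oxazol-2-yl member, 16.4 kcal/mol. The blind forecast of 1.5 kcal/mol for the gap by which the oxazol-2-yl member would lie below the other, both barriers taken in electronic energy above the reactant at its lowest located minimum at ωB97M-V/def2-TZVP//B3LYP-D3(BJ)/def2-SVP in the gas phase, came out 2.5 kcal/mol too small. For the swap on C9, the barrier in electronic energy above the reactant at its lowest located minimum at ωB97M-V/def2-TZVP//B3LYP-D3(BJ)/def2-SVP in the gas phase of the acetoxy member lies 4.0 kcal/mol above that of the oxazol-2-yl member.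

Now I look inside the two saddle points, one bond at a time. C8 is where the new bond closes. I take C8-O4 now. The optimised structures have C8-O4 at 2.04 Å at the transition state of the oxazol-2-yl member and C8-O4 at 2.07 Å at the transition state of the acetoxy member. By bond order is meant the Wiberg bond order in the IAO basis, at B3LYP-D3(BJ)/def2-SVP. On this forming bond, the share of its change in bond order that C8-O4 has made at the transition state of the oxazol-2-yl member, 37%, and that at the transition state of the acetoxy member, 35%, are about the same.

Next I go to the other neighbour of C9. C2 is where selenium leaves. On this breaking bond, the share of its change in bond order that C2-Se3 has made at the transition state of the oxazol-2-yl member, 42%, is smaller than that at the transition state of the acetoxy member, 48%. In distance, C2-Se3 at the transition state of the acetoxy member, 2.49 Å, is longer than that bond at the transition state of the oxazol-2-yl member, 2.41 Å.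

I want each member on its own as well. In the oxazol-2-yl member, at the transition state of the oxazol-2-yl member, C2-Se3 and C8-O4 are about equally far along. As for position along the path, the transition state of the oxazol-2-yl member is early, and the transition state of the acetoxy member is central.

Where does each step end? The reaction energy in electronic energy between the separate, relaxed molecules of the two sides at ωB97M-V/def2-TZVP//B3LYP-D3(BJ)/def2-SVP in the gas phase for the oxazol-2-yl member, -12.0 kcal/mol, and that for the acetoxy member, -12.8 kcal/mol, are about the same.

And the C2-Se3 distance at the transition state, does it go along with the barrier?

In this pair the lower barrier in electronic energy above the reactant at its lowest located minimum at ωB97M-V/def2-TZVP//B3LYP-D3(BJ)/def2-SVP in the gas phase goes with the shorter C2-Se3 distance at the transition state.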